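`C[N:3]=[N+:5]=[N-:2].FC(F)C[C:9]#[CH:4]`

The ring in which the bonds change has five atoms, N3, N5 and N2 from the azide and C9 and C4 from the alkyne, in the step `C[N:3]=[N+:5]=[N-:2].FC(F)C[C:9]#[CH:4]>>C[n:3]1[n:5][n:2][c:9](CC(F)F)[cH:4]1`. N3 carries the methyl group. C9 carries the difluoroethyl group, and C4 carries the terminal hydrogen. Two bonds form, N3-C4 and N2-C9, and each joins one end of the three-nitrogen chain to one carbon of the triple bond.

The step drawn here, read from left to right, is a 1,3-dipolar cycloaddition of an azide to an alkyne.

How high is the saddle point on the way to this ring? And is that height one number, or does it depend on what it is measured from and on how the energy is computed? The level is ωB97M-V/def2-TZVP//B3LYP-D3(BJ)/def2-SVP in the gas phase, the energies are given in electronic energy and a barrier is counted from the separated molecules, unless something else is named. For this pair of molecules the calculation gives a barrier of 19.2 kcal/mol at ωB97M-V/def2-TZVP//B3LYP-D3(BJ)/def2-SVP in the gas phase, in electronic energy, above the separated molecules.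

What happens when the count starts elsewhere? The same saddle point then comes out with a barrier of 23.9 kcal/mol at ωB97M-V/def2-TZVP//B3LYP-D3(BJ)/def2-SVP in the gas phase, in electronic energy, above the complex of the two partners.

How far apart do the two zeros lie on the level of the geometries themselves? Counted from the complex of the two partners the barrier in electronic energy at B3LYP-D3(BJ)/def2-SVP in the gas phase is 7.2 kcal/mol higher than counted from the separated molecules. Keep basis-set superposition in mind: with a double-zeta basis, partners that sit close use each other's basis functions, so the complex and the saddle point both come out a few kcal/mol too low relative to the separated molecules.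

What does the level of theory do when the structures stay as they are? On the geometries optimised at B3LYP-D3(BJ)/def2-SVP, the saddle point's and those of the minima on both sides, the barrier in electronic energy above the separated molecules in the gas phase comes to 13.3 kcal/mol at B3LYP-D3(BJ)/def2-SVP, 17.8 kcal/mol at B3LYP/6-31G(d), 17.4 kcal/mol at M06-2X/6-31G(d), 21.6 kcal/mol at M06-2X/def2-TZVP and 19.2 kcal/mol at ωB97M-V/def2-TZVP.

How large is each shift against the level of the geometries? For the first of the three levels in question, from B3LYP-D3(BJ)/def2-SVP to B3LYP/6-31G(d)//B3LYP-D3(BJ)/def2-SVP the barrier, counted from the separated molecules, rises by 4.5 kcal/mol; both barriers are in electronic energy in the gas phase. Likewise, from B3LYP-D3(BJ)/def2-SVP to M06-2X/6-31G(d)//B3LYP-D3(BJ)/def2-SVP the barrier, counted from the separated molecules, rises by 4.1 kcal/mol; both barriers are in electronic energy in the gas phase. For the third, from B3LYP-D3(BJ)/def2-SVP to M06-2X/def2-TZVP//B3LYP-D3(BJ)/def2-SVP the barrier, counted from the separated molecules, rises by 8.3 kcal/mol; both barriers are in electronic energy in the gas phase.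

What does a surrounding continuum do to the barrier? The calculation has two solvents, each in two continuum models. In the first solvent, going from the gas phase to a conductor-like polarizable continuum model of acetonitrile at B3LYP-D3(BJ)/def2-SVP, in electronic energy, raises the barrier, counted from the separated molecules, by 2.5 kcal/mol, and going from the gas phase to the SMD (solvation model based on density) continuum model of acetonitrile at B3LYP-D3(BJ)/def2-SVP, in electronic energy, raises the barrier, counted from the separated molecules, by 1.4 kcal/mol. In the second, going from the gas phase to a conductor-like polarizable continuum model of toluene at B3LYP-D3(BJ)/def2-SVP, in electronic energy, raises the barrier, counted from the separated molecules, by 1.4 kcal/mol, and going from the gas phase to the SMD (solvation model based on density) continuum model of toluene at B3LYP-D3(BJ)/def2-SVP, in electronic energy, moves the barrier, counted from the separated molecules, by 0.0 kcal/mol: the two values count as about the same.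

Where does the step lead? On the right stands `Cn1cc(CC(F)F)nn1`, with all five atoms closed into one ring. The step has a reaction energy of -70.3 kcal/mol at B3LYP-D3(BJ)/def2-SVP in the gas phase, in electronic energy, between the minima at the two ends of the path. It also has a reaction energy of -72.5 kcal/mol at ωB97M-V/def2-TZVP//B3LYP-D3(BJ)/def2-SVP in the gas phase, in electronic energy, between the minima at the two ends of the path.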